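A: The forecaster could see the structures, the bonds that change, the level, the medium and what was asked. It could see no number of the calculation.

B: Which structures, then?

A: This step: `C[n:5]1[n:1][n:7][c:4](-c2ccc(-c3ccc(C(F)(F)F)cc3)o2)[n:6]1>>C[N-:5][N+:6]#[C:4]c1ccc(-c2ccc(C(F)(F)F)cc2)o1.[N:1]#[N:7]`.

B: What do we call it?

A: As drawn, from left to right, this step is a loss of dinitrogen from a 2,5-disubstituted tetrazole to a nitrile imine.

B: What can anyone read off the drawing without a computer?

A: The reactant holds a five-membered ring of four nitrogens and one carbon. Going round the ring from N5, the atoms are N1, N7, C4 and N6. N5 bears the methyl group. C4 bears a furan ring, and that furan carries a phenyl ring with the trifluoromethyl group.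

B: And what has to happen to that ring?

A: C4-N7 breaks and N5-N1 breaks. N1 and N7 leave as dinitrogen. The chain of N5, N6 and C4 remains, with the methyl group at one end and the furan at the other. As drawn on the product side, C4-N6 is a triple bond, N6 carries a formal positive charge and N5 a formal negative one.

B: How did the forecaster get from there to a guess at the barrier?

A: The forecaster reasoned that opening the ring would cost its stabilization. It expected the strong triple bond of dinitrogen to pay back only late in the motion. The forecaster thought that conjugation from the furan should lower the barrier a little. It judged that the methyl group and the trifluoromethyl group should matter little. The forecaster concluded that these fragmentations should need real heat, and it guessed a figure for the barrier.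

B: And the geometry of the saddle point?

A: The forecaster expected a late transition state on the product side of the midpoint. It expected both ring bonds to be stretched beyond their lengths in the ring. It expected N5-N1 to be stretched somewhat further than C4-N7. The forecaster reasoned that the carbon end would hold on through conjugation with the aryl system, and that the nitrogen end would loosen.

B: Now the calculation. How long are those two bonds?

A: Start with C4-N7: the optimised structure has a C4-N7 distance of 1.36 Å at the reactant end of the path and a C4-N7 distance of 1.81 Å at the transition state. The forecast of 2.05 Å for C4-N7 came out 0.24 Å too long.

B: And the other one?

A: For N5-N1, the calculation shows an N5-N1 distance of 1.33 Å at the reactant end of the path and an N5-N1 distance of 2.12 Å at the transition state. The forecast of 2.15 Å for N5-N1 came out 0.03 Å too long, which counts as a hit.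

B: What does the motion across the saddle look like?

A: The saddle point has a single imaginary frequency of 428i cm-1, and the path has a single stage. C4-N7 makes up 78% of the stretching of the two breaking bonds in the imaginary mode; N5-N1 makes up 22% of the stretching of the two breaking bonds in the imaginary mode.

B: How far have the bonds come, judged by bond order?

A: A definition belongs here: by bond order is meant the Wiberg bond order in the IAO basis, by charge the IAO charge, at B3LYP-D3(BJ)/def2-SVP. The bond order of N5-N1 at the transition state, 0.36, is smaller than that of C4-N7, 0.52. The remaining ring bonds come to a bond order of 1.81 for C4-N6 at the transition state, a bond order of 2.49 for N1-N7 and a bond order of 1.44 for N6-N5. C4-N7 has covered 61% of the way to its product bond order, and N5-N1 has covered 73% of the way to its product bond order. The two breaking bonds have made 67% of their change in bond order on average, with a synchronicity of 0.91 at the transition state. The blind forecast that the transition state would be late holds: this is a late transition state.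

B: Where does the charge sit on the atoms of the breaking bonds?

A: The calculation places 0.15 e on N5 at the reactant end of the path and -0.15 e on N5 at the transition state. Beside that stand -0.21 e on N7 at the reactant end of the path and -0.07 e on N7 at the transition state.

B: What does the whole step cost in energy?

A: One convention covers the energies from here on: the level is ωB97M-V/def2-TZVP//B3LYP-D3(BJ)/def2-SVP in the gas phase and the energies are given in electronic energy, unless something else is named; a barrier is counted from the reactant at its lowest located minimum. The step carries a 25.4 kcal/mol reaction energy in electronic energy between the separate, relaxed molecules of the two sides at ωB97M-V/def2-TZVP//B3LYP-D3(BJ)/def2-SVP in the gas phase.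

B: Does a continuum medium touch the barrier?

A: In the calculation, going from the gas phase to the SMD (solvation model based on density) continuum model of acetonitrile at B3LYP-D3(BJ)/def2-SVP, in electronic energy, raises the barrier, counted from the reactant at its lowest located minimum, by 4.4 kcal/mol. Likewise, going from the gas phase to the SMD (solvation model based on density) continuum model of toluene at B3LYP-D3(BJ)/def2-SVP, in electronic energy, raises the barrier, counted from the reactant at its lowest located minimum, by 2.7 kcal/mol.

B: And the barrier itself, across the functionals?

A: Keeping the structures of the saddle point and of the minima on both sides as B3LYP-D3(BJ)/def2-SVP gave them, the barrier in electronic energy above the reactant at its lowest located minimum in the gas phase is 43.8 kcal/mol at B3LYP-D3(BJ)/def2-SVP, 42.5 kcal/mol at B3LYP/6-31G(d), 42.3 kcal/mol at B3LYP-D3(BJ)/6-31G(d), 52.8 kcal/mol at PBE0-D3(BJ)/def2-SVP and 51.8 kcal/mol at ωB97M-V/def2-TZVP. The blind forecast of 38.0 kcal/mol for the barrier in electronic energy above the reactant at its lowest located minimum at ωB97M-V/def2-TZVP//B3LYP-D3(BJ)/def2-SVP in the gas phase came out 13.8 kcal/mol too low.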